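Which bonds have to be made, and between which labelled atoms, in `COC[N:7]=[N+:9]=[N-:2].c1cc(C[C:4]#[CH:1])co1>>COC[n:7]1[n:9][n:2][cH:1][c:4]1Cc1ccoc1`?

The step drawn here, read from left to right, is a 1,3-dipolar cycloaddition of an azide to an alkyne.

N7-C4 and N2-C1 are the new bonds on the product side.

What are the molecules on the left? `COC[N:7]=[N+:9]=[N-:2]` is methoxymethyl azide, with a chain of three nitrogens, N7, N9 and N2; N9 is drawn with a positive formal charge and N2 with a negative one. `[CH:1]#[C:4]Cc1ccoc1` is a terminal alkyne, with C4 and C1 joined by a triple bond. A methylene group links C4 to a furan, at a ring carbon that is not bonded to oxygen.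

What sits at the reacting atoms? N7 carries the methylene end of the methoxymethyl group, and N2 carries no substituent. C4 carries the methylene group that leads to the furan, and C1 carries a hydrogen.

What stands on the right? `COC[n:7]1[n:9][n:2][cH:1][c:4]1Cc1ccoc1` is one molecule, built on a triazole, a five-membered ring of three nitrogens and two carbons. Its ring runs N7, N9, N2, C1, C4 and back to N7, with the two substituents on the neighbouring atoms N7 and C4. The triple bond between C4 and C1 is gone, and C4-C1 stands as a ring bond, as does N9-N2. The formal charges of the azide are gone as well.

The geometries come from B3LYP-D3(BJ)/def2-SVP and stay the same at both levels; each reaction energy is taken between the separate, relaxed molecules of the two sides; the comparison is of electronic energies in the gas phase. This step's reaction energy reads -69.8 kcal/mol at B3LYP/def2-SVP and -77.9 kcal/mol at B3LYP-D3(BJ)/def2-SVP: the reaction energy shifts by -8.1 kcal/mol. In this class, with 427 steps counted, the median shift is -6.7 kcal/mol, with eight of ten between -8.2 kcal/mol and -5.3 kcal/mol; among those counted, this step lies inside that span. With a further step of this class in hand, take 6.7 kcal/mol off the value at B3LYP/def2-SVP, and the result estimates that step's reaction energy at B3LYP-D3(BJ)/def2-SVP, usually to within 1.5 kcal/mol, that span's farthest reach from its median; what the margin covers is the shift's spread among the counted steps, not the error of either level. Worked on this step, -69.8 kcal/mol less 6.7 kcal/mol makes -76.5 kcal/mol; the value computed at B3LYP-D3(BJ)/def2-SVP is -77.9 kcal/mol, 1.4 kcal/mol away, inside the margin.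

How often such an estimate holds was counted on some computed cases of the class; for further cases it may hold less often.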